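`CC(C)/[CH:5]=[S+:3]/[O-:8].C/[CH:7]=[CH:2]/c1ccco1>>CC(C)[C@@H:5]1[S:3][O:8][C@H:7](C)[C@H:2]1c1ccco1`

`CC(C)/[CH:5]=[S+:3]/[O-:8].CC/[CH:2]=[CH:7]/C>>CC[C@@H:2]1[C@@H:5](C(C)C)[S:3][O:8][C@H:7]1C`

The two reactions shown share their class: either one, taken from left to right as drawn, is a 1,3-dipolar cycloaddition of a sulfine (a thiocarbonyl oxide) to an alkene.

Same in the 2-furyl member and the ethyl member: the sulfine on the left-hand side, with an isopropyl group and one hydrogen on C5, S3 in the middle with a formal positive charge, and O8 at the end with a formal negative charge. Its partner on the left-hand side is an alkene with a double bond between C2 and C7, and in both members C7 carries a methyl group. The right-hand side is a single neutral molecule in each member: a five-membered ring of C5, S3, O8, C7 and C2. Two bonds form, C5-C2 and O8-C7. C5-S3 drops to a single bond, and so does C2-C7. The formal charges on S3 and O8 are gone. The one changed group sits on C2: a 2-furyl group in the 2-furyl member, an ethyl group in the ethyl member. On the left-hand side it hangs on an alkene carbon, and on the right-hand side on a ring carbon bonded to C5 and C7. Either way, the group sits directly on an atom whose bonds change.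

The four numbers rest on the structures optimised at B3LYP-D3(BJ)/def2-SVP; gas phase and electronic energy are common to the four reaction energies; reaction energies are ranked with their signs, the more negative being the lower, and not ranked at 1.0 kcal/mol or less apart; a reaction energy is, for both members, the difference between the separate, relaxed molecules of the two sides, left-hand side subtracted from right-hand side.

At M06-2X/def2-TZVP, -34.9 kcal/mol is computed as the reaction energy of the 2-furyl member, -36.6 kcal/mol as that of the ethyl member: the ethyl member is lower in reaction energy by 1.7 kcal/mol.

At ωB97M-V/def2-TZVP the 2-furyl member shows a reaction energy of -35.6 kcal/mol, the ethyl member one of -36.3 kcal/mol, 0.7 kcal/mol from each other: no lower member is named.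

Subtracting the 2-furyl member's reaction energy from the ethyl member's gives the energy of a formal exchange: the ethyl member's reaction forwards, the 2-furyl member's backwards.

From M06-2X/def2-TZVP to ωB97M-V/def2-TZVP, -0.7 kcal/mol is the shift of the 2-furyl member's reaction energy and +0.3 kcal/mol that of the ethyl member's; with its sign, the difference is -1.7 kcal/mol before and -0.7 kcal/mol after the change, 1.0 kcal/mol apart.

Within the class (480 counted pairs from 376 reactions), this change of level shifts a reaction energy by 0.6 kcal/mol and the difference within a pair by 0.3 kcal/mol, median sizes; in eight pairs out of ten the difference changes by at most 0.7 kcal/mol; 354 pairs can be ranked at M06-2X/def2-TZVP, and at ωB97M-V/def2-TZVP the ranking is unchanged in 334, reversed in none and lost, as too close, in 20; that count includes this pair.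

Looking ahead to the next pair of this class, no correction is applied: the difference at M06-2X/def2-TZVP is taken over at ωB97M-V/def2-TZVP, and eight times out of ten that misses by 0.7 kcal/mol or less; of the 354 ranked pairs the ranking survives in 334; for a single reaction energy the median shift is 0.6 kcal/mol, two times the difference's 0.3 kcal/mol or more; whether either level is right in itself, these counts do not say.

This pair: a change of 1.0 kcal/mol in the difference, outside the 0.7 kcal/mol that covers eight pairs in ten; at M06-2X/def2-TZVP the lower reaction energy belongs to the ethyl member; at ωB97M-V/def2-TZVP the call is too close.

How often such an estimate holds was counted on some computed cases of the class; for further cases it may hold less often.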